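`C/[N:9]=[N+:2](\C)[N-:1]c1cccc(F)c1.Br[C:3]#[CH:8]`

Start with what is drawn. N9 carries a methyl group. N2, the middle nitrogen, carries a methyl group as well and holds the formal positive charge. N1 holds the formal negative charge and carries a phenyl ring with one fluorine on it. The three nitrogens form a chain: N9, N2, N1. On the other partner, C3 carries the bromine and C8 the hydrogen, and a triple bond joins the two carbons. The reaction as drawn is `C/[N:9]=[N+:2](\C)[N-:1]c1cccc(F)c1.Br[C:3]#[CH:8]>>C[N:9]1[N:2](C)[N:1](c2cccc(F)c2)[C:3](Br)=[CH:8]1`. As drawn, from left to right, this step is a 1,3-dipolar cycloaddition of an azimine to an alkyne.

Now I read the right-hand side. N9 is bonded to C8, and N1 is bonded to C3. So two bonds form: N9-C8 and N1-C3. I take that as settled. The methyl-bearing end of the chain meets the hydrogen-bearing carbon, and the aryl-bearing end meets the bromine-bearing carbon. The product ring has five atoms: N9, N2, N1, C3 and C8. N9-N2 drops to a single bond. C8-C3 is triple on the left and double on the right. As drawn, the product carries no formal charges. Every atom of the two partners stays in the product.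

That is what the drawing gives me. For anything further I need numbers, so I fix my terms. Unless something else is named, an energy here is an electronic energy at B3LYP-D3(BJ)/def2-SVP in the gas phase, and a barrier is counted from the complex of the two partners. Also, by bond order is meant the Wiberg bond order in the IAO basis, by charge the IAO charge. The path runs in one stage.

I watch N9-C8 and N1-C3 along the path, and I start with those two distances. At 25% of the stretch of the path in which the bonds change the electronic energy at B3LYP-D3(BJ)/def2-SVP in the gas phase is 15.7 kcal/mol above the complex of the two partners, with N9-C8 at 2.17 Å (bond order 0.24), N1-C3 at 2.47 Å (0.14).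

Where does the transition state lie on the path that makes N9-C8 and N1-C3? The transition state lies at 37% of the stretch of the path in which the bonds change. How far have the changes at N9-C8 and N1-C3 come there? Judged by how far the bond changes have come, the transition state is early. How high is the saddle point on the way to N9-C8 and N1-C3? The calculation gives a 17.2 kcal/mol barrier in electronic energy above the complex of the two partners at B3LYP-D3(BJ)/def2-SVP in the gas phase. Beside it stands a 20.0 kcal/mol barrier in electronic energy above the complex of the two partners at ωB97M-V/def2-TZVP//B3LYP-D3(BJ)/def2-SVP in the gas phase.

I go on along the path and look again at N9-C8 and N1-C3. At 74% of the stretch of the path in which the bonds change the electronic energy at B3LYP-D3(BJ)/def2-SVP in the gas phase is 8.7 kcal/mol below the complex of the two partners, with N9-C8 at 1.56 Å (bond order 0.96), N1-C3 at 1.92 Å (0.68). The point at 74% of that stretch is not the path's end: its energy stands 37.8 kcal/mol above the minimum at the product end of the path. The path has a reaction energy of -46.5 kcal/mol in electronic energy between the minima at the two ends of the path at B3LYP-D3(BJ)/def2-SVP in the gas phase.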